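How high is the barrier for `CO[C@@:1]1(C[Si](C)(C)C)[CH:9]=[CH:2][C:5]1=O>>CO/[C:1](C[Si](C)(C)C)=[CH:9]/[CH:2]=[C:5]=O`, and how far does that number differ from level to level?

Begin with the bonds. C5-C1 breaks, and no bond forms between atoms that start apart. C5-C2 rises to a double bond. C9-C1 rises to a double bond. C2-C9 drops to a single bond.

Now read the drawn reactant. C1, C9, C2 and C5 make a ring of four carbons. C5 holds the ketone oxygen, and C1 holds the methoxy group and the trimethylsilylmethyl group. C9 and C2 each hold one hydrogen. Cut C5-C1 and the ring is gone: the four carbons stand in an open chain, with C5 at one end, still joined to its oxygen, and C1 at the other end, still holding both of its groups. The step drawn here, read from left to right, is an electrocyclic ring opening of a cyclobutenone to a vinylketene.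

A barrier is a barrier at some level, and we must name that level before any energy. The level is B3LYP-D3(BJ)/def2-SVP in the gas phase and the energies are given in electronic energy, unless something else is named; a barrier is counted from the reactant at its lowest located minimum. The saddle point and the minima on both sides were optimised at B3LYP-D3(BJ)/def2-SVP; every other level here is a single point on those geometries.

Two questions are open. What does each of the other levels do to the barrier at this saddle point? And what energy separates the two sides at each level?

Take the shifts before the barriers themselves. For the level that changes the basis set alone, set against B3LYP-D3(BJ)/def2-SVP, B3LYP-D3(BJ)/6-31G(d)//B3LYP-D3(BJ)/def2-SVP moves the barrier, counted from the reactant at its lowest located minimum, by 0.0 kcal/mol, which counts as about the same, both in electronic energy in the gas phase. Next come two levels that differ in both functional and basis set. For the first of these, set against B3LYP-D3(BJ)/def2-SVP, M06-2X/6-311+G(d,p)//B3LYP-D3(BJ)/def2-SVP raises the barrier, counted from the reactant at its lowest located minimum, by 2.7 kcal/mol, both in electronic energy in the gas phase. For the second, set against B3LYP-D3(BJ)/def2-SVP, ωB97M-V/def2-TZVP//B3LYP-D3(BJ)/def2-SVP raises the barrier, counted from the reactant at its lowest located minimum, by 3.4 kcal/mol, both in electronic energy in the gas phase.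

What height does the saddle point have at each level? On the geometries optimised at B3LYP-D3(BJ)/def2-SVP, the saddle point's and those of the minima on both sides, the barrier in electronic energy above the reactant at its lowest located minimum in the gas phase comes to 24.4 kcal/mol at B3LYP-D3(BJ)/def2-SVP, 24.3 kcal/mol at B3LYP-D3(BJ)/6-31G(d), 27.0 kcal/mol at M06-2X/6-311+G(d,p) and 27.8 kcal/mol at ωB97M-V/def2-TZVP.

Now the two ends of the step, the closed ring and the open chain `CO/C(=C/C=C=O)C[Si](C)(C)C`. Opening the ring carries a reaction energy in electronic energy between the separate, relaxed molecules of the two sides at B3LYP-D3(BJ)/def2-SVP in the gas phase that comes to -10.4 kcal/mol. Beside it stands a reaction energy in electronic energy between the separate, relaxed molecules of the two sides at B3LYP-D3(BJ)/6-31G(d)//B3LYP-D3(BJ)/def2-SVP in the gas phase that comes to -8.7 kcal/mol. Then comes a reaction energy in electronic energy between the separate, relaxed molecules of the two sides at M06-2X/6-311+G(d,p)//B3LYP-D3(BJ)/def2-SVP in the gas phase that comes to -8.6 kcal/mol. The last entry is a reaction energy in electronic energy between the separate, relaxed molecules of the two sides at ωB97M-V/def2-TZVP//B3LYP-D3(BJ)/def2-SVP in the gas phase that comes to -6.7 kcal/mol.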